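`[CH:7]#[N+:4][O-:8].COC(=O)[C:2](C(F)(F)F)=[O:1]`

Notes to self, reading this one straight from the drawing. Start at the reacting atoms. C2 is the carbonyl carbon of a ketone, and it carries two groups: a trifluoromethyl group and a methyl ester group, whose own carbonyl carbon sits directly on C2. O1 is the ketone oxygen, double-bonded to C2 and bearing nothing else. On the other molecule, C7 carries a single hydrogen and is triple-bonded to N4, and N4 links C7 to O8. The whole reaction, labelled: `[CH:7]#[N+:4][O-:8].COC(=O)[C:2](C(F)(F)F)=[O:1]>>COC(=O)[C@:2]1(C(F)(F)F)[O:8][N:4]=[CH:7][O:1]1`.

The step drawn here, read from left to right, is a 1,3-dipolar cycloaddition of a nitrile oxide to a carbonyl group.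

The nitrile oxide is `[CH:7]#[N+:4][O-:8]`, with a formal plus charge on N4 and a formal minus charge on O8. The carbonyl compound is `COC(=O)[C:2](=[O:1])C(F)(F)F`, drawn with no formal charges. Two bonds form. C7-O1 is a new bond between the nitrile oxide carbon and the ketone oxygen. O8-C2 is a new bond between the nitrile oxide oxygen and the ketone carbon. So carbon meets oxygen at one end and oxygen meets carbon at the other, and the ring closes through C2, O8, N4, C7 and O1.

Now the product, `COC(=O)[C@@:2]1(C(F)(F)F)[O:1][CH:7]=[N:4][O:8]1`. O1-C2 drops to a single bond. C7-N4, drawn triple in the nitrile oxide, is drawn double here. N4-O8 is drawn single on both sides, and the product carries no formal charges. Every atom of both molecules ends up in the product. C2 now has four singly bonded neighbours: O1, O8, the trifluoromethyl carbon and the ester carbonyl carbon. It is drawn with a defined configuration. C7 keeps its hydrogen and sits between O1 and N4. The trifluoromethyl group and the methyl ester group both stay intact on C2.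

At the saddle point the reacting atoms form a ring of five atoms. The shape there is s-cis: the oxygen of the non-reacting carbonyl group lies on the same side of its bond to C2 as the double bond O1-C2.

Counted from the complex of the two partners, the energies are electronic, at B3LYP-D3(BJ)/def2-SVP in the gas phase; how far a bond has come is measured by the share made of its change in Wiberg bond order from end to end of the path. This step's barrier is 14.6 kcal/mol and its reaction energy -27.1 kcal/mol. The saddle point in numbers: C7-O1 1.95 Å (bond order 0.33) and O8-C2 2.12 Å (bond order 0.30). 30%: so far, on the mean, the two forming bonds have come at the saddle point; over 72 steps of the class, computed alike, the median is 30%, and the middle eight tenths run from 27% to 31%: this step lies at that median. Up to a reaction energy of -27.9 kcal/mol, their median, these steps make up the more downhill half, with saddle points at a median of 29%; the other half at 30%: within a point of each other: in this class the two halves do not part; this step is of the less downhill half. Three classes, computed alike and ordered by their median reaction energies, each with that median and, behind it, the median of how far the bonds have come at its saddle points: a 1,3-dipolar cycloaddition of an azomethine ylide to an alkyne, 131 steps: -67.7 kcal/mol, 20%; this step's class, 72 steps: -27.9 kcal/mol, 30%; a five-centre loss of nitrous acid from a nitroalkane, 46 steps: +17.8 kcal/mol, 61%. A next step of this step's class has 3 points to allow for around the class's median: eight of ten or more of its steps keep within that. With the geometries unchanged, a better level, ωB97M-V/def2-TZVP, gives this step a reaction energy of -35.6 kcal/mol. At ωB97M-V/def2-TZVP the median reaction energy for this step's class would be about -38 kcal/mol in place of -27.9 kcal/mol.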